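How far have the two new bonds come when this step reaches its transition state, and what does it cost in energy to get there?

The step as drawn is `c1csc([C:5]#[N+:2][O-:8])c1.C1CC1[CH:4]=[CH2:9]>>c1csc([C:5]2=[N:2][O:8][C@H:4](C3CC3)[CH2:9]2)c1`. As drawn, from left to right, this step is a 1,3-dipolar cycloaddition of a nitrile oxide to an alkene. Partner A is `[O-:8][N+:2]#[C:5]c1cccs1`, which bears N2, C5 and O8, and partner B is `[CH2:9]=[CH:4]C1CC1`, which bears C4 and C9.

In partner A, C5 carries a thiophene ring and is triply bonded to N2. N2 bears the formal positive charge and is bonded to O8, which bears the formal negative charge. In partner B, C4 carries the cyclopropyl ring and is double-bonded to the methylene end, C9. Two bonds have to form, C5-C9 and O8-C4. The new ring holds five atoms: C5, N2, O8, C4 and C9. In the drawing, C5-N2 goes from triple to double, and C9-C4 drops to a single bond.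

Three questions are open. Which way does electron density pass between the partners? How far has each new bond come at the transition state? Where does that point lie between the two ends of the path?

By bond order is meant the Wiberg bond order in the IAO basis, by charge the IAO charge, at B3LYP-D3(BJ)/def2-SVP. On the first question, the frontier orbitals offer a starting point: the gap from the HOMO of partner B to the LUMO of partner A at B3LYP-D3(BJ)/def2-SVP, 4.8 eV, is smaller than the gap from the HOMO of partner A to the LUMO of partner B at B3LYP-D3(BJ)/def2-SVP, 6.7 eV. At the saddle point itself, partner B has given up 0.08 e of charge at the transition state, and partner A has taken up 0.08 e of charge at the transition state.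

Now the geometry. The transition state has a single imaginary frequency of 388i cm-1, and its reacting atoms form a ring of five atoms. The optimised structure has lengths of 2.19 Å for C5-C9 and 2.46 Å for O8-C4 at the transition state. The finished ring has a C5-C9 distance of 1.51 Å at the product end of the path and an O8-C4 distance of 1.46 Å.

Bond orders give the progress of each new bond. The saddle point has C5-C9 with a bond order of 0.30 at the transition state and O8-C4 with a bond order of 0.18. Measured against the whole change, C5-C9 stands at 30% of its change in bond order, and O8-C4 stands at 20% of its change in bond order. The two forming bonds have made 25% of their change in bond order on average, and the transition state is early. Along the whole route, the path has a single stage.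

That leaves the energy. The setting, unless another is named: electronic energy, M06-2X/def2-TZVP//B3LYP-D3(BJ)/def2-SVP, the gas phase, with a barrier measured from the separated molecules. The calculation gives a barrier that comes to 15.4 kcal/mol above the separated molecules, in electronic energy at M06-2X/def2-TZVP//B3LYP-D3(BJ)/def2-SVP in the gas phase. The step ends with a reaction energy of -47.8 kcal/mol between the separate, relaxed molecules of the two sides, in electronic energy at M06-2X/def2-TZVP//B3LYP-D3(BJ)/def2-SVP in the gas phase.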